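What happens to the bonds in the step `CCS[C@H]1C[C@@H:1]2[CH:7]=[C:9](C(=O)OC)[C@H:6]1[O:8][C:3]2=O>>CCS[C@H]1C[CH:1]=[CH:7][C:9](C(=O)OC)=[CH:6]1.O=[C:3]=[O:8]`, and how is its barrier to be carried over to a further step of its class?

As drawn, from left to right, this step is a retro-Diels-Alder loss of carbon dioxide from the bicyclic adduct of a 2-pyrone and an alkene.

Two bonds have to break: C1-C3 and C6-O8. Both belong to the same bridge of the reactant, which holds a six-membered carbon ring. Its atoms run C1, C7, C9, C6, then an unlabelled carbon bearing the ethylthio group, then an unlabelled methylene that closes back to C1. C1 and C6 are the bridgeheads, and a two-atom bridge spans them: C3, a carbonyl carbon bonded to C1, and O8, bonded to C3 and to C6. C1 bears one hydrogen, and its other neighbours are C7, C3 and the methylene. C6 bears one hydrogen, and its other neighbours are C9, O8 and the carbon with the ethylthio group. Both bridgeheads are drawn as stereocentres. C7 and C9 share the double bond of the ring; C7 bears one hydrogen, and C9 bears the methyl ester group.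

With C1-C3 and C6-O8 broken, C3 and O8 leave as carbon dioxide, and O8-C3 rises to a double bond. In the carbon ring, C1-C7 rises to a double bond, C9-C6 rises to a double bond, and C7-C9 drops to a single bond. The new diene runs through C1, C7, C9 and C6, with one hydrogen on C1 and one on C6.

One level throughout, B3LYP-D3(BJ)/def2-SVP, geometries and harmonic frequencies included; 298.15 K, an ideal gas at 1 atm; in this class one molecule passes through the saddle point; each barrier is taken from the reactant at its lowest located minimum. The Gibbs free energy of activation is the electronic barrier plus the changes in zero-point energy and thermal enthalpy, plus the entropy term, which is minus the temperature times the change in entropy. For this step the calculation gives 33.5 kcal/mol in electronic energy and 29.5 kcal/mol in free energy: its correction is -4.0 kcal/mol. -1.4 kcal/mol is the entropy term by itself: translation and nearly all rotation of the single molecule carry through to the saddle point unchanged. The class is counted over 244 steps: their median correction is -3.0 kcal/mol, and four in five of them fall between -3.5 kcal/mol and -2.6 kcal/mol; the step told here lies under that range. With only the electronic barrier of a further step in hand: take off 3.0 kcal/mol, keep 0.5 kcal/mol as margin; at least four of five counted steps lay inside. For this step the median correction gives 30.5 kcal/mol, the computed barrier 29.5 kcal/mol: a gap of 1.0 kcal/mol, outside the margin.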